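Reading the reacting atoms off the drawing. In the ylide `C/[N+:9]([CH2-:6])=[CH:4]/C#N`, C4 carries a cyano group and one hydrogen and is double-bonded to N9. C6 is a methylene end with the formal negative charge, singly bonded to N9, and N9 carries a methyl group and the formal positive charge. In the alkyne `CO[C:8]#[C:3]C`, C8 carries a methoxy group and C3 a methyl group. The product as drawn is `CO[C:8]1=[C:3](C)[CH2:6][N:9](C)[C@@H:4]1C#N`.

As drawn, from left to right, this step is a 1,3-dipolar cycloaddition of an azomethine ylide to an alkyne.

Pairing of the ends: C4-C8 forms, joining the cyano-bearing carbon to the methoxy-bearing carbon, and C6-C3 forms, joining the methylene end to the methyl-bearing carbon. C8-C3, the triple bond of the alkyne, drops to a double bond, and C4-N9, the double bond of the ylide, drops to a single bond. New in the product is a five-membered ring with one nitrogen in it. The formal charges are gone: N9 is a neutral amine nitrogen in the ring, C4 is a stereocentre bearing its hydrogen and cyano group, C6 is a ring methylene, and the methoxy and methyl groups stand on the ring double bond.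

Barriers from the complex of the two partners, in electronic energy, in the gas phase, on geometries optimised at B3LYP-D3(BJ)/def2-SVP. Between B3LYP-D3(BJ)/def2-SVP and ωB97M-V/def2-TZVP this step's barrier moves by -0.2 kcal/mol: from 11.2 kcal/mol to 11.0 kcal/mol. In its class 37 steps are computed alike, median move +0.9 kcal/mol; the middle eight tenths reach from -0.1 kcal/mol to +1.5 kcal/mol: this step lies under the lower end of that span. Here the allowance outweighs the class's median move, +0.9 kcal/mol; for a next step computed alike expect the barrier at ωB97M-V/def2-TZVP within 1.0 kcal/mol of its barrier at B3LYP-D3(BJ)/def2-SVP plus the class's median: it held in eight of ten or more of these steps. The bare distance between this step's two barriers is 0.2 kcal/mol; the sum with the median, 12.1 kcal/mol, is 1.1 kcal/mol off, outside the allowance; here the barrier at B3LYP-D3(BJ)/def2-SVP taken as it is lies nearer than the sum. This step is one of the 37 steps counted.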